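Student: How close can somebody come to this saddle point with nothing but the drawn structures?

Begin with what the forecaster could see. It had the two reactants, `C[N:9]=[O:1]` and `O[CH2:7][CH:8](O)[OH:2]`, the two products, `O[CH:8]=[O:2]` and `C[N:9]([OH:1])[CH2:7]O`, and the bonds that change. It had no number of the calculation: no length, no bond order, no energy.

Read the drawings yourself. In the reactants C7 is bonded to C8, and H2 sits on O2, which is bonded to C8. In the products C7 is bonded to N9 and the former H2 to O1. Two bonds form, C7-N9 and H2-O1, and two bonds break, C8-C7 and O2-H2. The bond C8-O2 rises to a double bond, and N9-O1 drops to a single bond. At the transition state the reacting atoms form a ring of six atoms: H2, O1, N9, C7, C8 and O2.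

Now the reasoning from these drawings. The forecaster reasoned that the hydroxyl group on C7 would ease the cleavage of the carbon-carbon bond, and that the second hydroxyl group on C8 would stabilise the incipient carbonyl group. It thought the nitroso nitrogen electrophilic, and it thought the nitroso oxygen basic enough to take up H2. Even so, the forecaster expected that breaking a saturated carbon-carbon bond while a carbon-nitrogen bond forms would be costly, so the barrier should lie above those of ordinary ene additions. The forecaster judged the overall change to be close to thermoneutral, so the transition state should be central. The forming C7-N9 bond was expected to be long but clearly engaged. The O2-H2 bond was expected to be stretched, with H2 pictured between the two oxygen atoms.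

The RGD1 data set reports no path followed from this saddle point at a DFT level; it assigned the saddle point to this reaction with a trained classifier. The saddle point and the energies are the set's: electronic energies at B3LYP-D3/TZVP in the gas phase, each side as the set optimised it, each molecule on its own. Ours, at B3LYP-D3(BJ)/def2-SVP on the set's geometries, are the bond orders (Wiberg, IAO basis) and the IAO charges.

Take the geometry of the ring before any energy. The optimised saddle point has C7-N9 measuring 2.43 Å at the transition state. For this distance, the forecast of 2.10 Å for C7-N9 came out 0.33 Å too short. The bond that breaks at the same carbon appears as C8-C7 measuring 2.29 Å. On the hydrogen side of the ring the calculation finds O2-H2 measuring 1.18 Å, and the forecast of 1.20 Å for O2-H2 came out 0.02 Å too long, which counts as a hit. Its counterpart is H2-O1 measuring 1.20 Å.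

Lengths alone do not tell how much bonding there is, and the bond orders speak to that. In the carbon part of the ring, C7-N9 has made 31% of its change in bond order, and C8-C7 has made 57% of its change in bond order. For the transfer of H2, H2-O1 has made 50% of its change in bond order, and O2-H2 has made 49% of its change in bond order. Two of these pairs can be set side by side: C8-C7 is further along than C7-N9 at the transition state, and at the transition state, H2-O1 is further along than C7-N9. Over the whole ring, the four forming and breaking bonds have made 47% of their change in bond order on average at the transition state. On the look of the transition state, the blind forecast that the transition state would be central holds: the saddle point is central.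

That leaves the energies. Between the two sides the calculation gives a reaction energy that comes to -23.2 kcal/mol. At this level, for the separate molecules, the reaction lies further downhill than the forecaster's guess of close to thermoneutral. The way back meets a reverse barrier of 77.6 kcal/mol above the separate products. In the forward direction the saddle point stands at a barrier above the separate reactants that comes to 54.4 kcal/mol; the blind forecast of 36.0 kcal/mol for the barrier came out 18.4 kcal/mol too low. A second calculation, at the more reliable ωB97M-V/def2-TZVP//B3LYP-D3(BJ)/def2-SVP and with each molecule at its lowest located minimum, gives this step a forward barrier of 72.5 kcal/mol.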